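I start with what is drawn. The reactant is `C[N:6]([CH2:9][CH:2]=[CH2:8])[C:7](c1ncco1)=[CH2:5]`. N6 is an amine nitrogen with three carbon neighbours: a methyl group, the allylic methylene C9, and the vinylic carbon C7. C7 also carries an oxazole ring, joined through the ring carbon that lies between the ring oxygen and the ring nitrogen. C7 is double-bonded to the terminal methylene C5. On the allyl side, C9 is bonded to C2, and C2 is double-bonded to the terminal methylene C8.

Now the product, `C/[N:6]=[C:7](/c1ncco1)[CH2:5][CH2:8][CH:2]=[CH2:9]`. I compare bond by bond. C5-C8 forms. N6-C9 breaks. C7-N6 rises to a double bond, so the amine nitrogen ends as an imine nitrogen that still holds its methyl group. C9-C2 rises to a double bond. C5-C7 drops to a single bond. C2-C8 drops to a single bond. The oxazole ring stays on C7 and is drawn the same on both sides.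

I count the reacting atoms: C5, C7, N6, C9, C2, C8. At the transition state these six atoms form a ring, and its shape in the calculation is a chair.

My questions are these. Where do the atoms stand at the start of the stretch in which the bonds change, and what is the energy there? Where on that stretch does the transition state lie? How high is the barrier? Where do the atoms stand near the product end?

I need conventions before I go on. For the energies, the level is B3LYP-D3(BJ)/def2-SVP in the gas phase and the energies are given in electronic energy, unless something else is named; a barrier is counted from the minimum at the reactant end of the path. For the bonds, by bond order is meant the Wiberg bond order in the IAO basis.

I go to the reactant end of the path. There I look at the gap between the two terminal methylene carbons and at the bond from nitrogen to the allylic carbon. 1% into the stretch of the path in which the bonds change, the electronic energy at B3LYP-D3(BJ)/def2-SVP in the gas phase stands at 11.8 kcal/mol above the minimum at the reactant end of the path; C5-C8 is 2.65 Å long (bond order 0.06), N6-C9 is 1.51 Å long (0.93).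

Next I look for the saddle point on this stretch. In the optimised path, the transition state lies at 51% of the stretch of the path in which the bonds change. I also want its character, and judged by how far the bond changes have come, the transition state is central.

How many stages does the change take? The answer from the path is that along the path the bonds change in one stage.

I follow each of the two sigma bonds on its own. For the new carbon-carbon bond, C5-C8 is half changed at 51% of the stretch of the path in which the bonds change. For the bond at nitrogen, N6-C9 is half changed at 53% of that stretch.

Now the height. The path's own top gives a barrier of 30.6 kcal/mol in electronic energy above the minimum at the reactant end of the path at B3LYP-D3(BJ)/def2-SVP in the gas phase. A single-point energy on the same geometries yields a barrier of 34.0 kcal/mol in electronic energy above the minimum at the reactant end of the path at ωB97M-V/def2-TZVP//B3LYP-D3(BJ)/def2-SVP in the gas phase.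

I move on to the product end. The same two distances are what I look at again, along with the energy that remains. 95% into the stretch of the path in which the bonds change, the electronic energy at B3LYP-D3(BJ)/def2-SVP in the gas phase stands at 7.3 kcal/mol above the minimum at the reactant end of the path; C5-C8 is 1.62 Å long (bond order 0.92), N6-C9 is 2.41 Å long (0.07).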